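Notes to self, one alcohol and one imine. In `C[C@@H:4](c1ccoc1)[OH:6]` C4 carries a methyl group, a furan ring bound through its three-position, the hydroxyl oxygen O6 with H6, and H4. In `C[N:5]=[CH2:1]` C1 is a methylene end, double-bonded to N5, and N5 carries a methyl group. The step as drawn: `C[C@@H:4](c1ccoc1)[OH:6].C[N:5]=[CH2:1]>>C[C:4](c1ccoc1)=[O:6].C[NH:5][CH3:1]`.

As drawn, from left to right, this step is an uncatalysed transfer of two hydrogens from an alcohol to an imine.

Reading the drawing: H4-C4 and O6-H6 break, H4-C1 and H6-N5 form. C4-O6 rises to a double bond and C1-N5 drops to a single bond.

The forecaster pictured both hydrogens moving in one cyclic arrangement. The forecaster reasoned that the methyl group and the furan ring should ease the departure of H4 as a hydride-like unit. The forecaster judged that the unsubstituted methylene end should accept H4 with little resistance. It reasoned that moving both hydrogens at once with no acid, base or metal nearby would be costly. For the overall energy the forecaster argued that trading a carbon-nitrogen double bond for a carbon-oxygen double bond should pay off. It expected the conjugated aryl ketone to add a little stabilisation. It thought the new nitrogen-hydrogen bond would be somewhat weaker than the lost oxygen-hydrogen bond and would take some of that back. It concluded that the step should run downhill.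

On to the calculation. Unless something else is named, an energy here is an electronic energy at ωB97M-V/def2-TZVP on geometries from B3LYP-D3(BJ)/def2-SVP in the gas phase and a barrier is counted from the separated molecules. The saddle point stands at a 27.1 kcal/mol barrier at ωB97M-V/def2-TZVP//B3LYP-D3(BJ)/def2-SVP in the gas phase, in electronic energy, above the separated molecules. On the height of the climb, the blind forecast of 33.0 kcal/mol for the barrier in electronic energy above the separated molecules at ωB97M-V/def2-TZVP//B3LYP-D3(BJ)/def2-SVP in the gas phase came out 5.9 kcal/mol too high.

That is one barrier of several for the same saddle point. Next along the ladder comes a 24.8 kcal/mol barrier at ωB97M-V/def2-TZVP//B3LYP-D3(BJ)/def2-SVP in the gas phase, in electronic energy with zero-point energy, above the separated molecules. The enthalpy of activation is the heat content of the saddle point minus that of the starting molecules, with zero-point and thermal motion included. That term comes out as a 24.2 kcal/mol barrier at ωB97M-V/def2-TZVP//B3LYP-D3(BJ)/def2-SVP in the gas phase, in enthalpy, above the separated molecules. The harmonic treatment of free energy brings a 36.5 kcal/mol barrier at ωB97M-V/def2-TZVP//B3LYP-D3(BJ)/def2-SVP in the gas phase, in free energy (harmonic, 1 atm), above the separated molecules. The low-mode treatment gives a 37.1 kcal/mol barrier at ωB97M-V/def2-TZVP//B3LYP-D3(BJ)/def2-SVP in the gas phase, in free energy (low modes after Grimme, 1 atm), above the separated molecules. The change of standard state comes with a 34.6 kcal/mol barrier at ωB97M-V/def2-TZVP//B3LYP-D3(BJ)/def2-SVP in the gas phase, in free energy (harmonic, 1 M), above the separated molecules and a 35.2 kcal/mol barrier at ωB97M-V/def2-TZVP//B3LYP-D3(BJ)/def2-SVP in the gas phase, in free energy (low modes after Grimme, 1 M), above the separated molecules.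

So far every count began at the separated molecules. Moving the zero brings in a 36.3 kcal/mol barrier at ωB97M-V/def2-TZVP//B3LYP-D3(BJ)/def2-SVP in the gas phase, in electronic energy, above the complex of the two partners. The same zero also carries a 33.9 kcal/mol barrier at ωB97M-V/def2-TZVP//B3LYP-D3(BJ)/def2-SVP in the gas phase, in free energy (low modes after Grimme, 1 M), above the complex of the two partners. Counted from the complex of the two partners the barrier in electronic energy at B3LYP-D3(BJ)/def2-SVP in the gas phase is 12.7 kcal/mol higher than counted from the separated molecules. One caution: in a basis of this size each partner borrows the other's basis functions once the two are close, which lowers the complex and the transition state by a few kcal/mol against the separated molecules (basis-set superposition).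

Now where the step leads. The step has a reaction energy of -13.8 kcal/mol at ωB97M-V/def2-TZVP//B3LYP-D3(BJ)/def2-SVP in the gas phase, in electronic energy, between the separate, relaxed molecules of the two sides. The blind forecast of -8.0 kcal/mol for the reaction energy in electronic energy between the separate, relaxed molecules of the two sides at ωB97M-V/def2-TZVP//B3LYP-D3(BJ)/def2-SVP in the gas phase came out 5.8 kcal/mol too high. The path has a reaction energy of -8.4 kcal/mol at ωB97M-V/def2-TZVP//B3LYP-D3(BJ)/def2-SVP in the gas phase, in electronic energy, between the minima at the two ends of the path. It also has a reaction energy of -9.6 kcal/mol at B3LYP-D3(BJ)/def2-SVP in the gas phase, in electronic energy, between the minima at the two ends of the path.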